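`N#CC[C:3]([CH2:8][O:7][CH:2]=[CH2:5])=[CH2:1]`

The ring where the bonds change has six atoms, taken in order around it: C1, C3, C8, O7, C2, C5. At the transition state this ring is boat-shaped. Neither end of the reaction has a ring as drawn, though: the reactant and the product are both open chains.

The reactant is `C=COCC(=C)CC#N`, with labels `N#CC[C:3]([CH2:8][O:7][CH:2]=[CH2:5])=[CH2:1]`. It's an ether, and O7 is its oxygen. On one side of O7 stands C2, a carbon with one hydrogen, double-bonded to C5, a methylene end. On the other side stands C8, a methylene carbon, single-bonded to C3. C3 is double-bonded to C1, a second methylene end. C3 also carries the cyanomethyl group, and it has no hydrogen. That group is the one substituent on the six ring atoms; the other positions on them are all hydrogens. The cyano group itself is one carbon away from C3, outside the ring.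

The whole change, with labels: `N#CC[C:3]([CH2:8][O:7][CH:2]=[CH2:5])=[CH2:1]>>N#CC[C:3](=[CH2:8])[CH2:1][CH2:5][CH:2]=[O:7]`. C5-C1 forms, joining the two methylene ends, and O7-C8 breaks, in the same step. C2-O7 rises to a double bond and C8-C3 rises to a double bond. C5-C2 drops to a single bond and C3-C1 drops to a single bond.

The product is `C=C(CC#N)CCC=O`, with labels `N#CC[C:3](=[CH2:8])[CH2:1][CH2:5][CH:2]=[O:7]`. The ether is gone and the molecule is an aldehyde: C2 is the carbonyl carbon, keeps its hydrogen, and has O7 as its oxygen. C5 and C1 are now two methylene groups in a row, running from C2 to C3. C3 still carries the cyanomethyl group, unchanged, and its double bond now goes to C8, which has become the methylene end. The product keeps one carbon-carbon double bond, and the cyano group stays on the same methylene carbon.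

54 reactions that we have computed ourselves make up a card of this reaction's class: each, as drawn, a Claisen-type [3,3]-sigmatropic rearrangement of an allyl vinyl or allyl aryl ether, sulfide or amine, each with a path that joins its two ends; all of them are computed here along the path that passes through a boat-shaped saddle point, and start from a 5-substituted allyl vinyl ether. The level is ωB97M-V/def2-TZVP//B3LYP-D3(BJ)/def2-SVP in the gas phase, the energies are electronic, and a barrier counts from the minimum at the reactant end of the path. The card's median barrier is 35.9 kcal/mol, and eight of ten of its barriers lie between 33.5 kcal/mol and 37.6 kcal/mol. With each member left out in turn, the median of the others misses its barrier by 1.3 kcal/mol on the mean and comes within two kcal/mol for 83% of them. Left out in its turn, this reaction is given 35.8 kcal/mol. The calculation gives a barrier of 37.0 kcal/mol. This barrier lies inside the span in which eight of ten of the card's barriers lie. The estimate came out 1.2 kcal/mol too low, a miss about as large as the card's mean error of 1.3 kcal/mol. At the saddle point, C5-C1: between 2.31 Å and 2.43 Å in eight of ten of the card's reactions, 2.38 Å by the card's estimate, 2.37 Å in the calculation; O7-C8: between 1.87 Å and 1.97 Å in eight of ten of the card's reactions, 1.94 Å by the card's estimate, 1.93 Å in the calculation. Judged by how far the bond changes have come, the transition state is central.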